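The reactant `C[C:8](=[CH2:3])[CH-:6][N+:1]#[C:2]c1cccc([N+](=O)[O-])c1` is an open chain whose two ends are C3 and C2, linked through C8, C6 and N1. C6 carries one hydrogen and the formal negative charge; its neighbour N1 carries the formal positive charge and is triply bonded to C2. C2 bears a nitrophenyl ring, with the nitro group meta to the point of attachment. C8 holds a methyl group and is doubly bonded to the methylene end C3. The reaction as drawn is `C[C:8](=[CH2:3])[CH-:6][N+:1]#[C:2]c1cccc([N+](=O)[O-])c1>>C[C:8]1=[CH:6][N:1]=[C:2](c2cccc([N+](=O)[O-])c2)[CH2:3]1`.

As drawn, from left to right, this step is a 1,5-electrocyclisation of a C-vinyl nitrile ylide.

The product contains a five-membered ring. One bond forms, C2-C3, and it closes that ring. C8-C3 drops to a single bond, and C6-C8 rises to a double bond. C2-N1 is drawn triple on the left and double on the right, and C6-N1 is drawn single on both sides. In the product C8 keeps the methyl group and C2 keeps the nitrophenyl ring, while N1 carries no substituent and no formal charge. The formal charges of the nitro group stand on both sides; those on C6 and N1 stand on the left alone.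

Two conventions apply to all that comes next. The level is B3LYP-D3(BJ)/def2-SVP in the gas phase and the energies are given in electronic energy, unless something else is named; a barrier is counted from the minimum at the reactant end of the path. By bond order is meant the Wiberg bond order in the IAO basis, by charge the IAO charge.

The atoms to look at along the path are C2 and C3. At 25% of the stretch of the path in which the bonds change the electronic energy at B3LYP-D3(BJ)/def2-SVP in the gas phase is 10.8 kcal/mol above the minimum at the reactant end of the path, with C2-C3 at 2.52 Å (bond order 0.25). Where does the transition state lie? The transition state comes at 30% of the stretch of the path in which the bonds change. How high is the barrier? The calculation gives an 11.0 kcal/mol barrier in electronic energy above the minimum at the reactant end of the path at B3LYP-D3(BJ)/def2-SVP in the gas phase. Beside it stands a 9.4 kcal/mol barrier in electronic energy above the minimum at the reactant end of the path at ωB97M-V/def2-TZVP//B3LYP-D3(BJ)/def2-SVP in the gas phase. How far has the bond change come at the transition state? Judged by how far the bond change has come at the transition state, 24% (under 40% early, over 60% late), the transition state is early; the per cent of the stretch says where it lies on the way, which is another measure. The path runs in one stage.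

At what point of the stretch is C2-C3 half changed? C2-C3 is half changed at 50% of the stretch of the path in which the bonds change. The same pair of atoms, C2 and C3, comes next. At 75% of the stretch of the path in which the bonds change the electronic energy at B3LYP-D3(BJ)/def2-SVP in the gas phase is 9.1 kcal/mol below the minimum at the reactant end of the path, with C2-C3 at 1.94 Å (bond order 0.81). The point at 75% of that stretch is not the path's end: its energy stands 36.8 kcal/mol above the minimum at the product end of the path. The step has a -45.9 kcal/mol reaction energy in electronic energy between the minima at the two ends of the path at B3LYP-D3(BJ)/def2-SVP in the gas phase.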